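I begin with what the forecaster could see. It had the two drawn structures, the four bonds that change, the level of theory and the medium. It had no number of any kind. I put myself in the same seat and read the drawing for myself.

The whole step is `C[CH2:2][N:7](O)[C:4](N)=[C:8](C)C>>C[CH2:2][C:8](C)(C)/[C:4](N)=[N:7]/O`. In the reactant `C[CH2:2][N:7](O)[C:4](N)=[C:8](C)C` the methylene carbon C2 of the ethyl group is bonded to N7. N7 also bears a hydroxyl group and is bonded to C4. C4 bears an amino group and is doubly bonded to C8, which carries two methyl groups. In the product `C[CH2:2][C:8](C)(C)/[C:4](N)=[N:7]/O` C2 is bonded to C8. Then C2-N7 breaks and C8-C2 forms. C8-C4 drops to a single bond, and C4-N7 rises to a double bond. The four reacting atoms C2, N7, C4 and C8 make a ring of four at the transition state. That much I can commit to from the drawing alone.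

Now the forecast. The forecaster reasoned that an ethyl carbon would have to bridge the two ends of a three-atom unsaturated frame. It thought that a saturated primary carbon should have nothing suited to hold such a bridge. Both changing bonds were therefore expected to be stretched at the transition state, and the forming one was expected to be the longer of the two. The forecaster judged that the product should be the more stable side, and it concluded that the transition state would sit near the middle. The forecaster argued that the two methyl groups and the amino group could ease the cost somewhat, and it thought that building a quaternary carbon would add cost again. Weighing these, it expected a barrier above ordinary pericyclic values.

Next, the geometry. The saddle point shows C2-N7 at 2.07 Å and C8-C2 at 2.49 Å at the transition state. I want the bond orders as well, and one convention comes in front of them: by bond order is meant the Wiberg bond order in the IAO basis, by charge the IAO charge, at B3LYP-D3(BJ)/def2-SVP on the data set's geometries. The calculation gives C2-N7 with a bond order of 0.43 at the transition state and C8-C2 with a bond order of 0.36. In the frame it gives C8-C4 with a bond order of 1.19 and C4-N7 with a bond order of 1.48. On how far each has come: C2-N7 has made 57% of its change in bond order, and C8-C2 has made 36% of its change in bond order. I compare the two directly: C2-N7 is further along than C8-C2 at the transition state. On the pair as one figure: the two forming and breaking bonds have made 46% of their change in bond order on average at the transition state. For the charges the calculation gives -0.15 e on C2, -0.12 e on C8 and -0.15 e on N7.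

Now I need energies, and a convention goes with them: energies are given in electronic energy at B3LYP-D3/TZVP in the gas phase, unless something else is named, and a barrier is counted from the reactant as the data set optimised it on its own. Bond orders and charges are ours, at B3LYP-D3(BJ)/def2-SVP on the geometries of the RGD1 data set; the energies are that set's own, at B3LYP-D3/TZVP; the set assigned the saddle point to this reaction with a trained classifier, and it reports no path followed from it at a DFT level. The data set lists this step in the opposite direction: the side told here as the reactant is the one that it lists as the product, and the barrier told here is counted from the data set's own energies of the saddle point and of that side. The calculation gives a 71.0 kcal/mol barrier in electronic energy at B3LYP-D3/TZVP in the gas phase (above the reactant as the data set optimised it on its own). For the two sides it gives a reaction energy in electronic energy at B3LYP-D3/TZVP in the gas phase (between the molecules of the two sides, each as the data set optimised it on its own) that comes to -20.9 kcal/mol. For the way back it gives a 91.9 kcal/mol reverse barrier in electronic energy at B3LYP-D3/TZVP in the gas phase (above the product as the data set optimised it on its own).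

I go through the items one by one. On the breaking bond: the blind forecast of 2.10 Å for C2-N7 at the transition state came out 0.03 Å too long, which counts as a hit. On the forming bond: the forecast of 2.25 Å for C8-C2 came out 0.24 Å too short. On the place of the transition state: the blind forecast that the transition state would be central holds: this is a central transition state. On the height: the blind forecast of 46.0 kcal/mol for the barrier in electronic energy at B3LYP-D3/TZVP in the gas phase (above the reactant as the data set optimised it on its own) came out 25.0 kcal/mol too low.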